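Question: which bonds does the step `[N-:3]=[N+:7]=[O:4].O=C(OCc1ccccc1)[CH:9]=[CH2:8]>>O=C(OCc1ccccc1)[C@@H:9]1[O:4][N:7]=[N:3][CH2:8]1` make and break, and what stands at the atoms that react?

As drawn, from left to right, this step is a 1,3-dipolar cycloaddition of nitrous oxide to an alkene.

The bonds to be made are O4-C9 and N3-C8, and both of them join one starting molecule to the other. No atoms part company in this step, and the drawing shows no bond broken outright. O4-N7 drops to a single bond, and C9-C8 drops to a single bond.

The left side holds two molecules. One is nitrous oxide, `[N-:3]=[N+:7]=[O:4]`, a chain of three atoms drawn with a negative formal charge on the terminal N3 and a positive formal charge on the central N7. N3 and O4 are the two ends of this chain, and each end takes one new bond, while N7 takes none. The other molecule is benzyl acrylate, `[CH2:8]=[CH:9]C(=O)OCc1ccccc1`, the benzyl ester of an alkene acid, whose double bond runs between C9 and C8.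

C9, the partner of O4, bears the ester group, attached through its carbonyl carbon. C8, the partner of N3, is an unsubstituted methylene end.

The right side holds a single molecule, `O=C(OCc1ccccc1)[C@H:9]1[CH2:8][N:3]=[N:7][O:4]1`, which has a five-membered ring made of two carbons, two nitrogens and one oxygen, and which carries no formal charge. C9 is a stereocentre in this product, and the drawing shows one of its two mirror-image forms.

The two reaction energies told here are taken between the separate, relaxed molecules of the two sides, as the product side's energy less the reactant side's; the class is one in which two molecules become one; geometries, harmonic frequencies and energies are all computed at B3LYP-D3(BJ)/def2-SVP in the gas phase; free energies are for ideal gases at 298.15 K, each species at 1 atm.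

This step has an electronic reaction energy of -4.2 kcal/mol; in free energy it stands at 9.6 kcal/mol: a correction of +13.8 kcal/mol.

By itself the entropy term is +12.1 kcal/mol: of two molecules' translation and rotation only one molecule's is left in the product; the rest of the correction, +1.7 kcal/mol, is zero-point energy and thermal enthalpy.

Taking every class together, over 22,021 computed steps in which two molecules become one, none larger than 28 non-hydrogen atoms, the median of the corrections is +18.1 kcal/mol and four in five fall between +16.1 kcal/mol and +19.7 kcal/mol; where no class is known, add 18.1 kcal/mol to the electronic reaction energy and keep a margin of 2.0 kcal/mol. That count is mostly of cycloadditions, though, and a whole class of any kind can lie outside its margin, often at about 15 kcal/mol.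

Within the class, over 152 counted steps, the correction has its median at +14.3 kcal/mol; +13.6 kcal/mol to +15.3 kcal/mol holds four of five; this step's own correction lies inside that range.

For a further step of the class: add 14.3 kcal/mol to its electronic reaction energy to obtain the one in free energy; margin 1.0 kcal/mol, that range's farthest reach from its median; neither margin says how accurate a reaction energy is at this level: each measures the spread of the correction.

For this step the coarser estimate is 13.9 kcal/mol, the computed value 9.6 kcal/mol: 4.3 kcal/mol away, outside the coarser rule's margin of 2.0 kcal/mol.

The class's rule, worked likewise: -4.2 kcal/mol plus 14.3 kcal/mol gives 10.1 kcal/mol, 0.5 kcal/mol from the computed 9.6 kcal/mol, inside the class's margin of 1.0 kcal/mol; on this step the class's rule is the closer of the two.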